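What could the forecaster see, and what stayed hidden from it? It saw the structures, the bonds that change, the level, the medium and the question asked, and it saw no number of the calculation. You start from the same place, with nothing in hand but the drawing and a pencil. Here is the reaction as drawn: `CCC[CH2:3][OH:1].CCOC[CH:7]=[O:5]>>CCC[CH:3]=[O:1].CCOC[CH2:7][OH:5]`.

As drawn, from left to right, this step is an uncatalysed transfer of two hydrogens from an alcohol to a carbonyl group.

Partner A is `CCC[CH2:3][OH:1]`, which bears H1, O1, C3 and H3, and partner B is `CCOC[CH:7]=[O:5]`, which bears O5 and C7. Take a moment with the labels. C3 carries a propyl chain, and C7 is joined to a carbon that bears an ethoxy group. Now read the two sides against each other. What has moved? H3 goes from C3 to C7, and H1 goes from O1 to O5. H3-C7 and H1-O5 form, while H3-C3 and O1-H1 break. C3-O1 rises to a double bond, and C7-O5 drops to a single bond.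

What would you reason from here? The forecaster judged the step to be nearly symmetric in bonding, and it expected a central transition state. How long should the two new bonds be at that point? The forecaster pictured the proton between the two oxygens as well stretched, and it guessed a value for H1-O5 to suit. It reasoned that a hydride moving between two carbons should be held more loosely, and it guessed a greater distance for H3-C7. And how high should the barrier be? The forecaster argued that with no metal or acid to polarize the carbonyl the hydride would have to move through a cyclic arrangement of weak partial bonds. It reasoned that bringing two molecules together at standard concentration would add an entropic cost. It concluded on one figure for the barrier in free energy.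

Now turn to the calculation. The path runs in one stage, and the saddle point carries a single imaginary frequency of 1471i cm-1. You can split the motion in that mode among the bonds. Of the stretching of the four forming and breaking bonds in the imaginary mode, H1-O5 makes up 32%, and of the stretching of the four forming and breaking bonds in the imaginary mode, H3-C7 makes up 19%.

Where does H3 sit on its way across? Its new bond to C7 comes with an H3-C7 distance of 1.11 Å at the product end of the path and an H3-C7 distance of 1.33 Å at the transition state. The forecast of 1.40 Å for H3-C7 proved 0.07 Å too long, which counts as a hit. On the side that gives this hydrogen up, you find an H3-C3 distance of 1.11 Å at the reactant end of the path and an H3-C3 distance of 1.35 Å at the transition state.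

Next come the oxygens. The new bond to O5 has an H1-O5 distance of 0.97 Å at the product end of the path and an H1-O5 distance of 1.21 Å at the transition state. The forecast of 1.25 Å for H1-O5 proved 0.04 Å too long, which counts as a hit. The bond that H1 gives up shows an O1-H1 distance of 0.97 Å at the reactant end of the path and an O1-H1 distance of 1.18 Å at the transition state.

Lengths alone leave a question open: how far has each bond come? By bond order is meant the Wiberg bond order in the IAO basis, by charge the IAO charge, at B3LYP-D3(BJ)/def2-SVP. Between the two carbons you read an H3-C7 bond order of 0.47 at the transition state and an H3-C3 bond order of 0.45. Between the two oxygens you read an H1-O5 bond order of 0.42 and an O1-H1 bond order of 0.45. The two carbon-oxygen bonds stand at a C3-O1 bond order of 1.31 and a C7-O5 bond order of 1.32. On average the four forming and breaking bonds stand at 50% of their change in bond order, and the structure has a synchronicity of 0.99 at the transition state. The blind forecast that the transition state would be central holds: the saddle point is central.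

What about the charges? Compare each atom with itself along the path. The migrating hydrogen has a charge of 0.09 e on H3 at the reactant end of the path and a charge of 0.09 e on H3 at the transition state. The carbon it comes from has a charge of -0.02 e on C3 at the reactant end of the path and a charge of 0.15 e on C3 at the transition state. The carbon it goes to has a charge of 0.28 e on C7 at the reactant end of the path and a charge of 0.14 e on C7 at the transition state. At the receiving oxygen you find a charge of -0.37 e on O5 at the reactant end of the path and a charge of -0.48 e on O5 at the transition state.

Now for the energies, and you need the convention for them. The setting, unless another is named: free energy (low modes after Grimme, 1 M), ωB97M-V/def2-TZVP//B3LYP-D3(BJ)/def2-SVP, the gas phase, with a barrier measured from the separated molecules. What does it cost to bend the two partners into shape? The electronic distortion energy of partner B at B3LYP-D3(BJ)/def2-SVP in the gas phase, 14.9 kcal/mol, is smaller than that of partner A, 46.4 kcal/mol. Against that cost stands an electronic interaction energy of -45.4 kcal/mol between the two distorted partners at the transition state at B3LYP-D3(BJ)/def2-SVP in the gas phase. The 46.4 kcal/mol of electronic energy to distort partner A, the 14.9 kcal/mol of electronic energy to distort partner B and the electronic interaction energy of -45.4 kcal/mol between them add up to the barrier of 15.9 kcal/mol in electronic energy above the separated molecules at B3LYP-D3(BJ)/def2-SVP in the gas phase.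

And the balance of the whole step? The two sides of the equation are separated by a -4.0 kcal/mol reaction energy in free energy (low modes after Grimme, 1 M) between the separate, relaxed molecules of the two sides at ωB97M-V/def2-TZVP//B3LYP-D3(BJ)/def2-SVP in the gas phase.

What about a continuum around the molecules? At B3LYP-D3(BJ)/def2-SVP, in electronic energy, a conductor-like polarizable continuum model of toluene in place of the gas phase raises the barrier, counted from the separated molecules, by 1.3 kcal/mol. At B3LYP-D3(BJ)/def2-SVP, in electronic energy, the SMD (solvation model based on density) continuum model of acetonitrile in place of the gas phase raises the barrier, counted from the separated molecules, by 1.4 kcal/mol.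

That leaves the number the forecaster committed to. Level after level on the same structures (the saddle point and the minima on both sides, from B3LYP-D3(BJ)/def2-SVP), the barrier in free energy (low modes after Grimme, 1 M) above the separated molecules in the gas phase reads 25.6 kcal/mol at B3LYP-D3(BJ)/def2-SVP, 32.5 kcal/mol at M06-2X/6-31G(d), 34.1 kcal/mol at ωB97X-D/6-311+G(d,p), 34.0 kcal/mol at ωB97X-D/def2-TZVP and 35.3 kcal/mol at ωB97M-V/def2-TZVP. The blind forecast of 48.0 kcal/mol for the barrier in free energy (low modes after Grimme, 1 M) above the separated molecules at ωB97M-V/def2-TZVP//B3LYP-D3(BJ)/def2-SVP in the gas phase proved 12.7 kcal/mol too high.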